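Start with the frontier orbital energies of the two molecules that meet here: partner A is `C/[C:8](=[S+:7]\[O-:6])C(=O)C(F)(F)F`, which bears O6, S7 and C8, and partner B is `C[C:2]#[C:5]C=O`, which bears C2 and C5. For partner A the calculation places the HOMO of partner A at -7.7 eV at B3LYP-D3(BJ)/def2-SVP and the LUMO of partner A at -3.8 eV at B3LYP-D3(BJ)/def2-SVP. Partner B has the HOMO of partner B at -7.4 eV at B3LYP-D3(BJ)/def2-SVP and the LUMO of partner B at -1.8 eV at B3LYP-D3(BJ)/def2-SVP. Which pairing of a filled orbital with an empty one spans the narrower gap? The gap from the HOMO of partner A to the LUMO of partner B at B3LYP-D3(BJ)/def2-SVP, 5.9 eV, is larger than the gap from the HOMO of partner B to the LUMO of partner A at B3LYP-D3(BJ)/def2-SVP, 3.5 eV.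

Now the structures. The step as drawn runs `C/[C:8](C(=O)C(F)(F)F)=[S+:7]\[O-:6].C[C:2]#[C:5]C=O>>C[C@@:8]1(C(=O)C(F)(F)F)[S:7][O:6][C:5](C=O)=[C:2]1C`. As drawn, from left to right, this step is a 1,3-dipolar cycloaddition of a sulfine (a thiocarbonyl oxide) to an alkyne. This sulfine has two forms, and this step starts from the one with the larger group on carbon across from the oxygen; its barrier and reaction energy count from that form alone.

Which bonds have to form? C8 must join C2, and O6 must join C5. These two new bonds, C8-C2 and O6-C5, close a five-membered ring in the product.

What else changes in the drawing? C8-S7 drops to a single bond, and the triple bond C2-C5 ends as a double bond. The formal charges on S7 and O6 are gone in the product.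

Which groups stand on the reacting atoms? C8 carries a methyl group and a carbonyl group that bears the trifluoromethyl group. C2 carries a methyl group, and C5 carries the formyl group. O6 has S7 as its only neighbour in partner A.

How long are the new bonds at the saddle point? The optimised structure has 2.15 Å for C8-C2 and 2.16 Å for O6-C5 at the transition state. The closed ring has C8-C2 measuring 1.52 Å at the product end of the path and O6-C5 measuring 1.37 Å.

What motion carries the structure across the saddle point? The calculation finds a single imaginary frequency of 412i cm-1. C8-C2 makes up 62% of the stretching of the two forming bonds in the imaginary mode, and O6-C5 makes up 38% of the stretching of the two forming bonds in the imaginary mode.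

How far has each new bond come in electronic terms? The bond orders are of Wiberg's kind, in the IAO basis and the charges are IAO charges, at B3LYP-D3(BJ)/def2-SVP. C8-C2 has covered 39% of the way to its product bond order at the transition state, and O6-C5 has covered 28% of the way to its product bond order. The two forming bonds have made 33% of their change in bond order on average, and the structure has a synchronicity of 0.84 at the transition state.

And the bonds that the partners bring with them? The saddle point shows a C8-S7 bond order of 1.20 at the transition state, a C2-C5 bond order of 2.30 and an S7-O6 bond order of 1.19.

Which way does charge run between the partners? Partner B has given up 0.06 e of charge at the transition state, and partner A has taken up 0.06 e of charge at the transition state.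

Where does this point lie between the two ends of the path? The transition state is early, and the path runs in one stage.

How high is the climb? Unless something else is named, barriers are counted from the complex of the two partners and given in free energy (low modes after Grimme, 1 M), in the gas phase, at PBE0-D3(BJ)/def2-TZVP//B3LYP-D3(BJ)/def2-SVP. The calculation gives a 29.5 kcal/mol barrier at PBE0-D3(BJ)/def2-TZVP//B3LYP-D3(BJ)/def2-SVP in the gas phase, in free energy (low modes after Grimme, 1 M), above the complex of the two partners.

Where does the step end? Past the saddle point comes a reaction energy of -38.3 kcal/mol at PBE0-D3(BJ)/def2-TZVP//B3LYP-D3(BJ)/def2-SVP in the gas phase, in free energy (low modes after Grimme, 1 M), between the minima at the two ends of the path.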